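`Cl/[CH:3]=[CH:5]/[CH:4]=[CH2:1].N#C/[CH:8]=[CH:2]/Cl`

Two bonds have to be made: C1-C2 forms and C3-C8 forms. Nothing is torn apart outright; as drawn, C1-C4, C5-C3 and C2-C8 each drop to a single bond, while C4-C5 rises to a double bond. The partners are the chlorodiene `Cl/[CH:3]=[CH:5]/[CH:4]=[CH2:1]` and the chloro-substituted nitrile `N#C/[CH:8]=[CH:2]/Cl`. The diene offers its methylene end C1 and its chlorine-bearing end C3. The alkene offers C2, which carries chlorine, and C8, which carries the cyano group. The product is `N#C[C@@H:8]1[C@@H:3](Cl)[CH:5]=[CH:4][CH2:1][C@H:2]1Cl`, a cyclohexene with the cyano group between the two chlorine-bearing carbons.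

What does the passage look like? At the saddle point the reacting atoms form a ring of six atoms, and the approach is the exo one. The saddle point and the minima on both sides were optimised at B3LYP-D3(BJ)/def2-SVP; every further level is a single point on those structures.

How high is the climb, and does the answer depend on who is asked? A convention is needed before any energy: what follows is electronic energy at B3LYP-D3(BJ)/def2-SVP in the gas phase wherever nothing else is named, with each barrier counted from the separated molecules. At the geometry's own level the calculation finds a 13.5 kcal/mol barrier in electronic energy above the separated molecules at B3LYP-D3(BJ)/def2-SVP in the gas phase. What is released once both bonds are closed? The same treatment yields a reaction energy in electronic energy between the separate, relaxed molecules of the two sides at B3LYP-D3(BJ)/def2-SVP in the gas phase that comes to -44.4 kcal/mol.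

A sceptic now asks what one number is worth. What does the older relative among the levels say? It returns a 24.0 kcal/mol barrier in electronic energy above the separated molecules at B3LYP/6-31G(d)//B3LYP-D3(BJ)/def2-SVP in the gas phase. As for the difference, set against B3LYP-D3(BJ)/def2-SVP, B3LYP/6-31G(d)//B3LYP-D3(BJ)/def2-SVP raises the barrier, counted from the separated molecules, by 10.5 kcal/mol, both in electronic energy in the gas phase. For the whole reaction this level has a reaction energy in electronic energy between the separate, relaxed molecules of the two sides at B3LYP/6-31G(d)//B3LYP-D3(BJ)/def2-SVP in the gas phase that comes to -35.4 kcal/mol.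

What comes of keeping the geometry's own method and exchanging only the basis set? The single points lead to a 17.1 kcal/mol barrier in electronic energy above the separated molecules at B3LYP-D3(BJ)/def2-TZVP//B3LYP-D3(BJ)/def2-SVP in the gas phase. Here, set against B3LYP-D3(BJ)/def2-SVP, B3LYP-D3(BJ)/def2-TZVP//B3LYP-D3(BJ)/def2-SVP raises the barrier, counted from the separated molecules, by 3.5 kcal/mol, both in electronic energy in the gas phase. Across the two sides they leave a reaction energy in electronic energy between the separate, relaxed molecules of the two sides at B3LYP-D3(BJ)/def2-TZVP//B3LYP-D3(BJ)/def2-SVP in the gas phase that comes to -37.3 kcal/mol.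

And with that basis set kept but the method exchanged? The result is a 14.6 kcal/mol barrier in electronic energy above the separated molecules at PBE0-D3(BJ)/def2-TZVP//B3LYP-D3(BJ)/def2-SVP in the gas phase. In this case, set against B3LYP-D3(BJ)/def2-SVP, PBE0-D3(BJ)/def2-TZVP//B3LYP-D3(BJ)/def2-SVP raises the barrier, counted from the separated molecules, by 1.1 kcal/mol, both in electronic energy in the gas phase.

Two levels remain, sharing one method. With the basis set of the geometry, set against B3LYP-D3(BJ)/def2-SVP, ωB97X-D/def2-SVP//B3LYP-D3(BJ)/def2-SVP raises the barrier, counted from the separated molecules, by 4.8 kcal/mol, both in electronic energy in the gas phase. With the other basis set, set against B3LYP-D3(BJ)/def2-SVP, ωB97X-D/6-311+G(d,p)//B3LYP-D3(BJ)/def2-SVP raises the barrier, counted from the separated molecules, by 5.8 kcal/mol, both in electronic energy in the gas phase. Outside that comparison, ωB97M-V/def2-TZVP, which benchmarks usually find more accurate, gives this step a barrier of 20.1 kcal/mol and a reaction energy of -46.7 kcal/mol on the same geometries.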